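The cyanomethyl member: `[N-:4]=[N+:5]=[O:7].C/[CH:6]=[CH:9]\CC#N>>C[C@@H:6]1[N:4]=[N:5][O:7][C@@H:9]1CC#N`. The dimethoxymethyl member: `[N-:4]=[N+:5]=[O:7].COC(OC)/[CH:9]=[CH:6]\C>>COC(OC)[C@H:9]1[O:7][N:5]=[N:4][C@H:6]1C`. One class holds both reactions shown: taken from left to right as drawn, either one is a 1,3-dipolar cycloaddition of nitrous oxide to an alkene.

One group is all that separates the two drawings, the group on C9: the cyanomethyl member has a methylene there that carries a cyano group, and the dimethoxymethyl member has a carbon there that carries two methoxy groups and a hydrogen. On the left-hand side of each reaction stand two separate molecules. One is nitrous oxide, an open chain of three atoms, N4, N5 and O7, with N5 in the middle, a formal plus charge on N5 and a formal minus charge on N4. The other is an alkene with its double bond between C6 and C9. On the right-hand side of each reaction stands one molecule with a ring of five atoms: C6, N4, N5, O7 and C9. Two bonds are new there in both reactions, O7-C9 and N4-C6. C9-C6 drops to a single bond, O7-N5 drops to a single bond, and the formal charges are gone. The varied group stands directly on C9, an atom whose bonds change: on the alkene carbon on the left, on the ring carbon bonded to O7 on the right.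

What is compared throughout is the electronic reaction energy at B3LYP-D3(BJ)/def2-SVP; reactants and products keep their gas-phase structures, and the solvent model is applied to these in a single-point calculation; reaction energies are ranked with their signs, the more negative being the lower, and not ranked at 1.0 kcal/mol or less apart; right-hand side less left-hand side, taken between the separate, relaxed molecules of the two sides: that is either member's reaction energy. In the gas phase the cyanomethyl member shows a reaction energy of -8.9 kcal/mol, the dimethoxymethyl member one of -11.2 kcal/mol: the dimethoxymethyl member is lower in reaction energy by 2.3 kcal/mol. Taken in a conductor-like polarizable continuum model of acetonitrile, the reaction energy is -10.6 kcal/mol in the cyanomethyl member's case and -12.8 kcal/mol in the dimethoxymethyl member's: the dimethoxymethyl member is lower in reaction energy by 2.2 kcal/mol. On paper, the dimethoxymethyl member's reaction forwards and the cyanomethyl member's backwards add up to an exchange, whose energy is the dimethoxymethyl member's reaction energy less the cyanomethyl member's. The shifts from the gas phase to the conductor-like model of acetonitrile are -1.7 kcal/mol (the cyanomethyl member) and -1.6 kcal/mol (the dimethoxymethyl member); with its sign, the difference is -2.3 kcal/mol before and -2.2 kcal/mol after the change, 0.1 kcal/mol apart. The count for this class covers 242 pairs built from 211 reactions: this change of medium shifts a reaction energy by 1.8 kcal/mol and the difference within a pair by 0.6 kcal/mol, median sizes; in eight pairs out of ten the difference changes by at most 1.3 kcal/mol; ranking is possible in the gas phase for 177 pairs: in the conductor-like model of acetonitrile the ranking comes out the same in 161, opposite in 1, too close to call in 15; this pair is one of the pairs counted for the class. Given a further pair from this class, no correction is applied: the difference in the gas phase is taken over in the conductor-like model of acetonitrile, and eight times out of ten that misses by 1.3 kcal/mol or less; in 161 of the 177 ranked pairs the lower member stays the same; single reaction energies are shifted at least twice as much, 1.8 kcal/mol against 0.6 kcal/mol in the median; the counts compare one setting with the other and give no verdict on the continuum model. The rule, applied to this pair, misses by 0.1 kcal/mol, within the 1.3 kcal/mol allowed; in the gas phase as in the conductor-like model of acetonitrile, the lower reaction energy belongs to the dimethoxymethyl member.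

How often such an estimate holds was counted on some computed cases of the class; for further cases it may hold less often.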